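Which orientation of `CC[C:4](=[N+:1]=[N-:2])C(=O)OC` across the triple bond of `[CH:3]#[C:7]c1ccncc1` has the lower barrier, and how do the two transition states differ?

Both paths begin from these same two molecules and both end in a five-membered ring; they differ in which alkyne carbon goes to which end of the diazo unit. In the diazo partner, C4 carries the ethyl group and the ester group and is bonded to N1, and N1 is bonded to the terminal N2. In the alkyne, C7 carries the pyridine ring and C3 carries the hydrogen.

The substituted carbon at nitrogen path is drawn `CC[C:4](C(=O)OC)=[N+:1]=[N-:2].c1cc([C:7]#[CH:3])ccn1>>CC[C@@:4]1(C(=O)OC)[N:1]=[N:2][C:7](c2ccncc2)=[CH:3]1`. Here C4-C3 forms and N2-C7 forms, and the product `CC[C@:4]1(C(=O)OC)[CH:3]=[C:7](c2ccncc2)[N:2]=[N:1]1` has the pyridine-bearing carbon bonded to N2. The substituted carbon at carbon path is drawn `CC[C:4](C(=O)OC)=[N+:1]=[N-:2].c1cc([C:7]#[CH:3])ccn1>>CC[C@:4]1(C(=O)OC)[N:1]=[N:2][CH:3]=[C:7]1c1ccncc1`. Here C4-C7 forms and N2-C3 forms, and the product `CC[C@:4]1(C(=O)OC)[N:1]=[N:2][CH:3]=[C:7]1c1ccncc1` has the pyridine-bearing carbon bonded to C4. On either path C4-N1 drops to a single bond, C3-C7 drops from a triple to a double bond, and the ring of the product holds C4, N1, N2, C3 and C7.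

Three questions are open. How high is the barrier on each path? How evenly have the two new bonds grown at each transition state? How is charge shared between C3 and C7 there?

Both transition states have the reacting atoms in a ring of five atoms, with the carbonyl group on C4 s-trans. Now the heights of the two paths. Energies are given in electronic energy at ωB97M-V/def2-TZVP//B3LYP-D3(BJ)/def2-SVP in the gas phase and a barrier is counted from the separated molecules, unless something else is named. The calculation finds that the barrier in electronic energy above the separated molecules at ωB97M-V/def2-TZVP//B3LYP-D3(BJ)/def2-SVP in the gas phase on the substituted carbon at carbon path, 16.7 kcal/mol, and that on the substituted carbon at nitrogen path, 15.9 kcal/mol, are about the same. Set side by side, the barrier in electronic energy above the separated molecules at ωB97M-V/def2-TZVP//B3LYP-D3(BJ)/def2-SVP in the gas phase of the substituted carbon at nitrogen path and that of the substituted carbon at carbon path lie 0.8 kcal/mol apart, which counts as about the same. The substituted carbon at nitrogen path and the substituted carbon at carbon path lie too close to name a winner. For the two products, the computed result is that the reaction energy in electronic energy between the separate, relaxed molecules of the two sides at ωB97M-V/def2-TZVP//B3LYP-D3(BJ)/def2-SVP in the gas phase on the substituted carbon at carbon path, -50.1 kcal/mol, and that on the substituted carbon at nitrogen path, -49.8 kcal/mol, are about the same.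

Next come the transition states themselves. Charges are IAO charges and bond orders are Wiberg bond orders in the IAO basis, at B3LYP-D3(BJ)/def2-SVP. Where do they stand along the reaction coordinate? The transition state is early in both paths. How do the two paths compare in the progress of their new bonds? The two paths are about the same in the mean share of their change in bond order that the two forming bonds have made, the charge on C4 and the charge on N2, all at the transition state. The contrast lies in how evenly each pair of new bonds has progressed, and for this measure the synchronicity at the transition state of the substituted carbon at nitrogen path, 0.74, is smaller than that at the transition state of the substituted carbon at carbon path, 0.89.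

The two alkyne carbons come next. One path shows a charge of -0.22 e on C3 at the transition state of the substituted carbon at nitrogen path and a charge of -0.06 e on C7. The other shows a charge of -0.20 e on C3 at the transition state of the substituted carbon at carbon path and a charge of -0.06 e on C7.

For the method of the optimised structures, the barrier in electronic energy above the separated molecules at B3LYP-D3(BJ)/def2-SVP in the gas phase on the substituted carbon at carbon path, 12.2 kcal/mol, and that on the substituted carbon at nitrogen path, 12.3 kcal/mol, are about the same.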